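Student: When somebody quotes "the barrier" for nitrous oxide adding to this quinone ester, which number do they mean?

Tutor: Let us begin with the drawn structures. The dipole is `[N-:8]=[N+:7]=[O:3]`, three atoms in a row, with the terminal nitrogen N8 carrying the formal negative charge, the central N7 the positive one, and O3 at the other end. The partner is `COC(=O)C1=CC(=O)[CH:1]=[CH:6]C1=O`. Its reacting carbons C1 and C6 are joined by a double bond, and each of them sits next to a ring carbonyl group. The methyl ester stands on the other double bond of the ring, away from the reacting atoms. In the product `COC(=O)C1=CC(=O)[C@@H:1]2[N:8]=[N:7][O:3][C@@H:6]2C1=O` two bonds are new: N8-C1 forms and O3-C6 forms, while C6-C1 and N7-O3 each drop to a single bond. The reacting atoms make a ring of five atoms at the transition state.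

Before any number, here is what one would expect from the structures. The forecaster reasoned that nitrous oxide should be a sluggish dipole, and that bending it for bonding would be costly. It reasoned that the two carbonyl groups and the ester would make the alkene a willing partner for N8, so the climb should be eased against a plain alkene. For the reaction energy, the forecaster argued that trading two pi bonds for two sigma bonds should pay, but it thought that the new ring would give back part of that gain.

Now a convention is needed: unless something else is named, an energy here is an electronic energy at ωB97M-V/def2-TZVP on geometries from B3LYP-D3(BJ)/def2-SVP in the gas phase, and a barrier is counted from the separated molecules. On that footing the calculation gives a barrier of 29.5 kcal/mol in electronic energy above the separated molecules at ωB97M-V/def2-TZVP//B3LYP-D3(BJ)/def2-SVP in the gas phase. Concerning this height, the blind forecast of 24.0 kcal/mol for the barrier in electronic energy above the separated molecules at ωB97M-V/def2-TZVP//B3LYP-D3(BJ)/def2-SVP in the gas phase lies 5.5 kcal/mol under the calculated value. The balance of the two sides comes out as a reaction energy of -1.7 kcal/mol in electronic energy between the separate, relaxed molecules of the two sides at ωB97M-V/def2-TZVP//B3LYP-D3(BJ)/def2-SVP in the gas phase. The blind forecast of -14.0 kcal/mol for the reaction energy in electronic energy between the separate, relaxed molecules of the two sides at ωB97M-V/def2-TZVP//B3LYP-D3(BJ)/def2-SVP in the gas phase lies 12.3 kcal/mol under the calculated value.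

The starting point of the count is the next thing to vary. The two molecules can meet in a complex, and from there the same saddle point shows a barrier of 32.2 kcal/mol in electronic energy above the complex of the two partners at ωB97M-V/def2-TZVP//B3LYP-D3(BJ)/def2-SVP in the gas phase.

Then comes the level of theory on fixed geometries: keeping the structures of the saddle point and of the minima on both sides as B3LYP-D3(BJ)/def2-SVP gave them, the barrier in electronic energy above the separated molecules in the gas phase is 25.7 kcal/mol at B3LYP-D3(BJ)/def2-SVP, 27.5 kcal/mol at M06-2X/6-31G(d), 29.9 kcal/mol at ωB97X-D/6-311+G(d,p), 29.3 kcal/mol at ωB97X-D/def2-SVP and 29.5 kcal/mol at ωB97M-V/def2-TZVP.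

The medium is left. For the polar solvent, going from the gas phase to the SMD (solvation model based on density) continuum model of acetonitrile at B3LYP-D3(BJ)/def2-SVP, in electronic energy, moves the barrier, counted from the separated molecules, by 0.9 kcal/mol, which counts as about the same. For the other one, going from the gas phase to the SMD (solvation model based on density) continuum model of toluene at B3LYP-D3(BJ)/def2-SVP, in electronic energy, moves the barrier, counted from the separated molecules, by 0.1 kcal/mol, which counts as about the same.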